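Student: How much does the barrier of this step depend on the level of theory, in `C[N-:9][N+:7]#[C:2]c1c(F)c(F)c(F)c(F)c1F.CN(C)[C:4]#[N:3]>>CN(C)[c:4]1[n:9](C)[n:7][c:2](-c2c(F)c(F)c(F)c(F)c2F)[n:3]1`?

Tutor: Two new bonds have to be made, C2-N3 and N9-C4. No bond breaks as drawn; C2-N7 and N3-C4, triple on the left, are ring bonds on the right. Now look at what each atom carries. C2 bears the pentafluorophenyl ring and is joined to N7, and N7 is joined to N9. N9 bears a methyl group and the formal negative charge, and N7 has the formal positive charge. In the other molecule, C4 bears the dimethylamino group and is tied to N3. Walk round the product and you pass C2, N3, C4, N9 and N7, then return to C2: a five-membered ring, with the methyl group on N9.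

As drawn, from left to right, this step is a 1,3-dipolar cycloaddition of a nitrile imine to a cyano group.

Between the two ends lies a saddle point, where the reacting atoms form a ring of five atoms. That saddle point and the minima on both sides were optimised at B3LYP-D3(BJ)/def2-SVP. The other two levels, M06-2X/def2-TZVP and ωB97X-D/def2-TZVP, are single points on those geometries. Your question therefore splits in two. What does each of the other levels do to the barrier of this one saddle point? And how high is the barrier at each level?

First we fix the convention: unless something else is named, barriers are counted from the separated molecules and given in electronic energy, in the gas phase, at B3LYP-D3(BJ)/def2-SVP.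

Take the shifts before the barriers, one level after the other. Set against B3LYP-D3(BJ)/def2-SVP, M06-2X/def2-TZVP//B3LYP-D3(BJ)/def2-SVP raises the barrier, counted from the separated molecules, by 6.2 kcal/mol; both barriers are in electronic energy in the gas phase. Now the remaining single-point level. Set against B3LYP-D3(BJ)/def2-SVP, ωB97X-D/def2-TZVP//B3LYP-D3(BJ)/def2-SVP raises the barrier, counted from the separated molecules, by 6.2 kcal/mol; both barriers are in electronic energy in the gas phase.

With the shifts in hand, we can turn to the barriers themselves. For this saddle point, the barrier in electronic energy above the separated molecules in the gas phase, always with the saddle point and the minima on both sides as optimised at B3LYP-D3(BJ)/def2-SVP, comes to 4.2 kcal/mol at B3LYP-D3(BJ)/def2-SVP, 10.4 kcal/mol at M06-2X/def2-TZVP and 10.4 kcal/mol at ωB97X-D/def2-TZVP.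

One question remains, at the other end of the path: how much energy separates the two starting molecules from the five-membered ring product? The calculation arrives at a -85.0 kcal/mol reaction energy between the separate, relaxed molecules of the two sides, in electronic energy at B3LYP-D3(BJ)/def2-SVP in the gas phase. Next in line stands a -86.1 kcal/mol reaction energy between the separate, relaxed molecules of the two sides, in electronic energy at M06-2X/def2-TZVP//B3LYP-D3(BJ)/def2-SVP in the gas phase. Then comes a -87.1 kcal/mol reaction energy between the separate, relaxed molecules of the two sides, in electronic energy at ωB97X-D/def2-TZVP//B3LYP-D3(BJ)/def2-SVP in the gas phase.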